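Take the drawing as it stands: `C/[CH:9]=[CH:1]/[CH:8]=[CH:4]/Cl.C1COC([CH:6]=[O:2])O1>>C[C@H:9]1[CH:1]=[CH:8][C@@H:4](Cl)[O:2][C@H:6]1C1OCCO1`. On the left, C9 carries a methyl group and is doubly bonded to C1, C4 carries a chlorine and is doubly bonded to C8, and C1-C8 links the two double bonds. In the second reactant, C6 is doubly bonded to O2, carries one hydrogen, and is joined to a five-membered ring with two oxygens. So the methyl group sits on one reacting end and the chlorine on the other, while the oxygen-bearing ring stands on C6.

What must change? C9-C6 forms and C4-O2 forms, and the product holds a six-membered ring of C9, C1, C8, C4, O2 and C6. C1-C8 rises to a double bond. C9-C1 drops to a single bond, C8-C4 drops to a single bond and C6-O2 drops to a single bond.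

The step drawn here, read from left to right, is a hetero-Diels-Alder reaction of a diene with a heterodienophile.

The drawing stops there, and an energy needs a calculation. The saddle point and the minima on both sides were optimised at B3LYP-D3(BJ)/def2-SVP, and every other level here is a single point on those geometries. At the saddle point the reacting atoms form a ring of six atoms, and the shape is endo.

How high is the barrier, and what separates the two sides? Does either answer stay put when the level is changed? The level is B3LYP-D3(BJ)/def2-SVP in the gas phase, the energies are given in electronic energy and a barrier is counted from the separated molecules, unless something else is named.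

On that footing the step has a 12.9 kcal/mol barrier in electronic energy above the separated molecules at B3LYP-D3(BJ)/def2-SVP in the gas phase. Its two sides are separated by a -31.5 kcal/mol reaction energy in electronic energy between the separate, relaxed molecules of the two sides at B3LYP-D3(BJ)/def2-SVP in the gas phase.

Now the single points, one name at a time, beginning with the level that shares a name with the optimisation. Here the step has a 24.1 kcal/mol barrier in electronic energy above the separated molecules at B3LYP/6-31G(d)//B3LYP-D3(BJ)/def2-SVP in the gas phase. Its two sides are separated by a -19.3 kcal/mol reaction energy in electronic energy between the separate, relaxed molecules of the two sides at B3LYP/6-31G(d)//B3LYP-D3(BJ)/def2-SVP in the gas phase. What is the shift against the geometry's own level? In electronic energy in the gas phase, the change from B3LYP-D3(BJ)/def2-SVP to B3LYP/6-31G(d)//B3LYP-D3(BJ)/def2-SVP raises the barrier, counted from the separated molecules, by 11.2 kcal/mol.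

One further level cannot be taken on trust from the last, so the same questions go to the next name. The answer for the barrier is a 15.1 kcal/mol barrier in electronic energy above the separated molecules at PBE0-D3(BJ)/def2-TZVP//B3LYP-D3(BJ)/def2-SVP in the gas phase. For the two sides it is a -30.8 kcal/mol reaction energy in electronic energy between the separate, relaxed molecules of the two sides at PBE0-D3(BJ)/def2-TZVP//B3LYP-D3(BJ)/def2-SVP in the gas phase. And the shift? In electronic energy in the gas phase, the change from B3LYP-D3(BJ)/def2-SVP to PBE0-D3(BJ)/def2-TZVP//B3LYP-D3(BJ)/def2-SVP raises the barrier, counted from the separated molecules, by 2.2 kcal/mol.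

What does the next single point report? The step now has a 16.9 kcal/mol barrier in electronic energy above the separated molecules at M06-2X/6-311+G(d,p)//B3LYP-D3(BJ)/def2-SVP in the gas phase. The two sides stand apart by a -32.3 kcal/mol reaction energy in electronic energy between the separate, relaxed molecules of the two sides at M06-2X/6-311+G(d,p)//B3LYP-D3(BJ)/def2-SVP in the gas phase. Against the geometry's own level, what is the shift? In electronic energy in the gas phase, the change from B3LYP-D3(BJ)/def2-SVP to M06-2X/6-311+G(d,p)//B3LYP-D3(BJ)/def2-SVP raises the barrier, counted from the separated molecules, by 4.0 kcal/mol.

Two levels remain, and their names share a stem. Does a shared stem settle anything, or must each be asked on its own? Asked on its own, the one comes to a 20.8 kcal/mol barrier in electronic energy above the separated molecules at ωB97X-D/def2-TZVP//B3LYP-D3(BJ)/def2-SVP in the gas phase. Its two sides are separated by a -27.4 kcal/mol reaction energy in electronic energy between the separate, relaxed molecules of the two sides at ωB97X-D/def2-TZVP//B3LYP-D3(BJ)/def2-SVP in the gas phase. In electronic energy in the gas phase, the change from B3LYP-D3(BJ)/def2-SVP to ωB97X-D/def2-TZVP//B3LYP-D3(BJ)/def2-SVP raises the barrier, counted from the separated molecules, by 7.9 kcal/mol.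

The last level has to be asked the same things. It assigns the step an 18.7 kcal/mol barrier in electronic energy above the separated molecules at ωB97M-V/def2-TZVP//B3LYP-D3(BJ)/def2-SVP in the gas phase. Between its two sides lies a -30.1 kcal/mol reaction energy in electronic energy between the separate, relaxed molecules of the two sides at ωB97M-V/def2-TZVP//B3LYP-D3(BJ)/def2-SVP in the gas phase. In electronic energy in the gas phase, the change from B3LYP-D3(BJ)/def2-SVP to ωB97M-V/def2-TZVP//B3LYP-D3(BJ)/def2-SVP raises the barrier, counted from the separated molecules, by 5.8 kcal/mol.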